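`O=c1nc2s[cH:3][c:2]([n:1]2[n:4]c1Cc1ccc(cc1)OC)-[c:5]1[cH:8]ccc[c:7]1OCC(=O)N(C)C` is case A, the first of the molecules I want you to look at. Put your finger on the methoxy group and walk across the benzene ring it sits on, then over the methylene link into the fused core: a carbonyl-bearing ring of carbon and nitrogen, fused to a ring that holds sulfur. C2 of the sulfur ring carries a further benzene ring through C2-C5, and that ring has a tail ending in a dimethylamide. Around C2-C5 of case A, C7 bears an ether oxygen, C8 bears a hydrogen, N1 belongs to a fused ring and C3 bears a hydrogen.

The neural network potential OrbMol v2 yielded the structures and energies.

`[c:15]1(-[n:11]2[c:14]3ccncc3n[c:9]2[O:13]C2(C(O)=O)CCC2)[cH:10]cc(C2CC2)c2[c:12]1cccc2` is case B. This time start at the carboxylic acid, step onto the cyclobutane ring that holds it, and leave by O13 into a fused pair of imidazole and pyridine rings. N11 of the imidazole ring carries a naphthalene through N11-C15, and a cyclopropyl group hangs on the naphthalene. Around N11-C15 of case B, C12 belongs to a fused ring, C10 bears a hydrogen, C9 bears an ether oxygen and C14 belongs to a fused ring.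

`[c:23]1([cH:21]ccc[c:20]1[N:18](C)C)-[c:19]1[cH:22]ccc2[nH]c(C(=O)NC[C@@H](N)C(=O)O)c[c:17]12` is case C. Begin at the amino acid end, with its free acid and amine, and follow the side chain through the amide onto the pyrrole ring of an indole. Cross the indole to C19 on its benzene ring, where C23-C19 joins a further benzene ring. N18 holds a pair of methyl groups. Next to the axis of case C, C20 bears a nitrogen substituent, C21 bears a hydrogen, C17 belongs to a fused ring and C22 bears a hydrogen.

Each shows the passage of two linked aromatic rings through a common plane. How do the barriers rank?

Start with the path of case A. At the saddle point N1 of case A faces C8 and C3 faces C7. On the edge where N1 of case A faces C8, the closest contact at the transition state is N4···H8 at 2.08 Å. The angle between the two ring planes of case A moves from about 60° through 4° at the transition state to about 50°.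

Case B comes next. At the transition state C9 of case B faces C10 and C14 faces C12. Where C9 of case B passes C10, the nearest approach is O13···H10 at 2.09 Å. The twist of one ring against the other of case B moves from about 65° through 21° at the saddle point to about 85°.

Case C ends the set. At the saddle point C20 of case C faces C22 and C21 faces C17. Where C20 of case C passes C22, the nearest approach is N18···H22 at 2.05 Å. The twist of one ring against the other of case C goes from about 55° at the start to 2° in the transition state and to about 55° at the end. N18-C20 of case C turns as well on the way.

The potential stands in for ωB97M-V/def2-TZVPD. Now for the energies.

Barriers start from the first minimum, as gas-phase electronic energy. The calculation finds a 6.2 kcal/mol barrier for case A and a saddle point 13.3 kcal/mol above the start for case C. It also gives a 28.5 kcal/mol barrier for case B. Each barrier comes from one starting conformer only. The end of case A lies 3.4 kcal/mol above the start. A single transition state was located for each molecule, and others may exist. The end of case B lies at 0.1 kcal/mol against the start, which counts as level. The end minus the start of case C comes to 0.0 kcal/mol, and the two count as level.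

Ranked by rising barrier: case A, case C, case B. Look back at the drawings: each axis carries its own set of neighbours. These are different molecules, so a gap in barrier need not come from the axis alone.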